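Start at the reactant end, with the two partners as drawn and every bond still in place: `C[S:4]Cc1cccc(F)c1.COC(=O)[CH2:3][Br:8]>>COC(=O)[CH2:3][S@+:4](C)Cc1cccc(F)c1.[Br-:8]`. Do not trust the arrow yet; read the atoms. On the left, S4 is a neutral sulfur joined to two carbons, those of a methyl group and a benzylic methylene, and the benzene ring on that methylene carries one fluorine. The other molecule is a methyl ester whose far end is a methylene carbon, C3, joined to the carbonyl carbon and to Br8. As drawn, from left to right, this step is a bimolecular alkylation of a sulfide by an alkyl halide to a sulfonium salt. Set the two sides against each other, atom by atom, and two bonds differ: S4-C3 forms and C3-Br8 breaks. On the right, S4 is joined to three carbons and bears a formal positive charge, while Br8 stands alone as bromide with a formal negative charge. The ester group, the methyl group and the fluorinated ring keep the bonds drawn for them on the left.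

The drawing names these bonds; energies are another matter. For those the calculation has to speak, and what follows is electronic energy at B3LYP-D3(BJ)/ma-def2-SVP (with p functions on hydrogen) in a conductor-like polarizable continuum model of acetonitrile wherever nothing else is named, with each barrier counted from the complex of the two partners; the geometries were optimised in that medium too. Bond orders are Wiberg bond orders in the IAO basis.

Look at S4 and C3, the pair of the new bond, and at C3 and Br8, the pair of the bond that is lost. On the way up, what stands between S4 and C3, and how much still ties C3 to Br8? At 28% of the stretch of the path in which the bonds change the electronic energy at B3LYP-D3(BJ)/ma-def2-SVP (with p functions on hydrogen) in a conductor-like polarizable continuum model of acetonitrile is 9.6 kcal/mol above the complex of the two partners, with S4-C3 at 2.64 Å (bond order 0.19), C3-Br8 at 2.30 Å (0.68).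

C3 is the atom that both bonds share. Where, then, does the transition state lie? The transition state lies at 48% of the stretch of the path in which the bonds change. And how far have S4-C3 and C3-Br8 changed there, measured by bond order? The two forming and breaking bonds have made 48% of their change in bond order at the transition state, on average: by that measure (under 40% early, over 60% late) it is central; where it lies on the way, in per cent of the stretch, is another measure. How high does the transition state stand? The calculation gives a barrier in electronic energy above the complex of the two partners at B3LYP-D3(BJ)/ma-def2-SVP (with p functions on hydrogen) in a conductor-like polarizable continuum model of acetonitrile that comes to 12.4 kcal/mol. Beside it stands a barrier in electronic energy above the complex of the two partners at ωB97M-V/def2-TZVP//B3LYP-D3(BJ)/ma-def2-SVP (with p functions on hydrogen) in a conductor-like polarizable continuum model of acetonitrile that comes to 19.3 kcal/mol.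

Beyond the transition state, what is left of C3-Br8, and what has S4-C3 become? At 96% of the stretch of the path in which the bonds change the electronic energy at B3LYP-D3(BJ)/ma-def2-SVP (with p functions on hydrogen) in a conductor-like polarizable continuum model of acetonitrile is 0.0 kcal/mol above the complex of the two partners, with S4-C3 at 1.94 Å (bond order 0.87), C3-Br8 at 2.96 Å (0.06). The point at 96% of that stretch is not the path's end: its energy stands 5.5 kcal/mol above the minimum at the product end of the path. The step has a reaction energy in electronic energy between the minima at the two ends of the path at B3LYP-D3(BJ)/ma-def2-SVP (with p functions on hydrogen) in a conductor-like polarizable continuum model of acetonitrile that comes to -5.5 kcal/mol.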